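`F/[CH:5]=[CH:2]/[CH:4]=[CH2:6].COC(=O)[C:7](F)=[CH2:3]>>COC(=O)[C@@:7]1(F)[C@H:5](F)[CH:2]=[CH:4][CH2:6][CH2:3]1`

`F/[CH:5]=[CH:2]/[CH:4]=[CH2:6].COC(=O)[C:7](Cl)=[CH2:3]>>COC(=O)[C@:7]1(Cl)[C@@H:5](F)[CH:2]=[CH:4][CH2:6][CH2:3]1`

The two reactions drawn here belong to one class: read from left to right, each is a Diels-Alder reaction.

Single change between the two structures: the halogen on C7, fluorine in the fluoro member, chlorine in the chloro member. Everything else is shared. The diene is the same molecule in both, a four-carbon chain C5, C2, C4, C6 with double bonds C2-C5 and C6-C4, a fluorine on C5 and a methylene end at C6. The partner is a methyl acrylate carrying its halogen on the inner alkene carbon: C3 is the methylene end, and C7 holds the halogen and the methyl ester group. Reacting atoms, same for both members: C6-C3 forms and C5-C7 forms, two new carbon-carbon single bonds, and no bond breaks outright. C3-C7, C6-C4 and C2-C5 each drops to a single bond, and C4-C2 rises to a double bond. Note where the varied group sits: directly on C7, an atom that gains a bond. Each product is a cyclohexene, a ring of six carbons in the order C7, C5, C2, C4, C6, C3, with its double bond at C4-C2. C7 carries the halogen and the ester group, C5 next to it carries the fluorine from the diene, and C6 and C3 are methylene groups.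

The energies in both media rest on the geometries optimised in the gas phase; the two barriers have the same kind of zero: the separated molecules; a gap is called only where it is larger than 1.0 kcal/mol; the kind of energy and the level stay the same throughout: electronic energy, at B3LYP-D3(BJ)/def2-SVP. The fluoro member comes to a barrier of 11.7 kcal/mol in the gas phase, the chloro member to one of 9.4 kcal/mol: the chloro member has the lower barrier, by 2.3 kcal/mol. The fluoro member's barrier stands at 11.8 kcal/mol and the chloro member's at 9.5 kcal/mol in a conductor-like polarizable continuum model of toluene: the chloro member has the lower barrier, by 2.3 kcal/mol. Set against the gas phase, the conductor-like model of toluene moves the fluoro member's barrier by +0.1 kcal/mol and the chloro member's by +0.1 kcal/mol; the gap, the chloro member's barrier less the fluoro member's, stays at -2.3 kcal/mol: unchanged to the tenth. Over 3,493 counted pairs, made of 3,736 reactions of this class, a gap moves by 0.2 kcal/mol in the median where a barrier moves by 0.4 kcal/mol (sizes alone), and by 0.5 kcal/mol or less in eight pairs of ten; counted over the 2,041 pairs whose gap is called in the gas phase: the same order in the conductor-like model of toluene in 1,891, the other order in none, too close to call in 150; this pair is among those counted. Where a further pair of the class comes in, carry the gap over from the gas phase to the conductor-like model of toluene unchanged and allow 0.5 kcal/mol, which covers eight cases of ten; against a gap's 0.2 kcal/mol, a barrier's own median move is 0.4 kcal/mol: twice as much or more; how true the continuum model is lies outside these numbers. For this pair the gap's move is 0.0 kcal/mol: within the 0.5 kcal/mol that covers eight cases of ten; and the order stands: the lower barrier is the chloro member's in the gas phase and in the conductor-like model of toluene.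

How often such an estimate holds was counted on some computed cases of the class; for further cases it may hold less often.

Outside that comparison, on the same geometries, the more reliable ωB97M-V/def2-TZVP gives gas-phase barriers of 18.7 kcal/mol for the fluoro member and 16.9 kcal/mol for the chloro member.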